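`COc1ccc([C:4]2=[CH:10][C:8](=[O:5])[C:7](=[O:6])[O:9]2)cc1`

A para-methoxyphenyl group sits on C4 of the ring in the reactant, and the same ring holds two adjacent carbonyl groups: `COc1ccc([C:4]2=[CH:10][C:8](=[O:5])[C:7](=[O:6])[O:9]2)cc1>>COc1ccc([C:4]([CH:10]=[C:8]=[O:5])=[O:9])cc1.[C-:7]#[O+:6]`. As drawn, from left to right, this step is a loss of carbon monoxide from a furan-2,3-dione to an alpha-oxoketene. The reactant `COc1ccc([C:4]2=[CH:10][C:8](=[O:5])[C:7](=[O:6])[O:9]2)cc1` is a five-membered ring of four carbons and one oxygen. In that ring, O9 is bonded to C4 and C7. C4 carries the aryl group and a double bond to C10. C10 bears one hydrogen and a single bond to C8. C8 is a ketone carbon with O5, and it is joined to C7, an ester carbon with O6. The product side holds two molecules. One is the open-chain `COc1ccc([C:4](=[O:9])[CH:10]=[C:8]=[O:5])cc1`, in which C4 is a ketone carbon that bears the aryl group and O9. C10 links C4 to C8, the central carbon of the ketene unit, with O5 at its end. The other is carbon monoxide `[C-:7]#[O+:6]`, made up of C7 and O6 and drawn with a negative formal charge on C7 and a positive one on O6. Two bonds are gone on the product side: O9-C7 breaks, and C7-C8 breaks. No bond joins two atoms that were unbonded in the reactant. O9-C4 rises to a double bond. C10-C4 drops to a single bond, and C8-C10 rises to a double bond. C7-O6 is double as drawn in the reactant and triple in carbon monoxide. A reaction energy is the difference between the separate, relaxed molecules of the two sides; the geometries come from B3LYP-D3(BJ)/def2-SVP and stay the same at both levels; the comparison is of electronic energies in the gas phase. This step's reaction energy reads 23.5 kcal/mol at B3LYP-D3(BJ)/def2-SVP and 17.1 kcal/mol at B3LYP-D3(BJ)/def2-TZVP; that is a shift of -6.4 kcal/mol. Over 350 counted steps of this class, the same change of level shifts the reaction energy by -6.6 kcal/mol in the median, by -7.7 kcal/mol to -6.1 kcal/mol in eight of ten; this step is among those counted and lies inside that span. For a further step in this class, its reaction energy at B3LYP-D3(BJ)/def2-SVP less 6.6 kcal/mol stands for the one at B3LYP-D3(BJ)/def2-TZVP, give or take 1.1 kcal/mol, as far as that span reaches from the median; the margin is on the shift between the two levels alone, not on how accurate either level is. On this step: 23.5 kcal/mol less 6.6 kcal/mol gives 16.9 kcal/mol, where B3LYP-D3(BJ)/def2-TZVP gives 17.1 kcal/mol; 0.2 kcal/mol apart, inside the margin.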